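`C[S@:2]([CH2:5][CH3:3])=[O:7]`

H3-O7 has to be made, and H3-C3 and C5-S2 have to be broken, in `C[S@:2]([CH2:5][CH3:3])=[O:7]>>[CH2:3]=[CH2:5].C[S:2][OH:7]`.

As drawn, from left to right, this step is a sulfoxide syn elimination.

What is the starting molecule? It is `[CH3:3][CH2:5][S@@:2](C)=[O:7]`, ethyl methyl sulfoxide, one neutral molecule with no formal charge drawn on any atom. S2 bears three groups: a methyl group, O7 through a drawn double bond, and an ethyl chain attached through C5. The structure is drawn with a defined configuration at S2.

Which atoms of the chain take part? C5 is the methylene carbon bonded to S2, and its two hydrogens stay on it. C3 is the terminal methyl carbon of the chain, joined to C5 by a single bond. It bears three hydrogens, and one of them is named H3.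

Where does H3 go? H3 passes from C3 to O7: H3-C3 breaks and H3-O7 forms. In the reactant, S2 is the one neighbour of O7.

What happens between the chain and the sulfur? C5-S2 breaks, and the two-carbon unit separates from S2. The methyl group on S2 is a bystander, bonded to S2 on both sides of the arrow.

What comes out? C3-C5 rises to a double bond, and S2-O7 drops to a single bond. The two-carbon product is `[CH2:3]=[CH2:5]`, ethene. The sulfur product is `C[S:2][OH:7]`, methanesulfenic acid, in which O7 bears the former H3 and S2 bears the methyl group and O7, with no configuration drawn.

Barriers from the reactant at its lowest located minimum, in electronic energy, in the gas phase, on geometries optimised at B3LYP-D3(BJ)/def2-SVP. At B3LYP-D3(BJ)/def2-SVP this step's barrier is 24.4 kcal/mol, at ωB97M-V/def2-TZVP 36.4 kcal/mol: a move by +12.0 kcal/mol. That move has a median of +12.1 kcal/mol in its class (48 steps computed alike) and runs from +10.3 kcal/mol to +13.9 kcal/mol in eight of ten: this step lies inside that span. A next step of this class computed alike: its barrier at B3LYP-D3(BJ)/def2-SVP plus the class's median, give or take 1.8 kcal/mol, is what to expect at ωB97M-V/def2-TZVP: it held in eight of ten or more of these steps. For this step too the sum came within the allowance: 36.5 kcal/mol, 0.1 kcal/mol from its barrier at ωB97M-V/def2-TZVP; taken as it is, the barrier at B3LYP-D3(BJ)/def2-SVP misses that at ωB97M-V/def2-TZVP by 12.0 kcal/mol; this step is one of the 48 steps counted.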